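When `CC[C:5]#[N+:4][CH2-:2]` adds to `CO[C:9]#[C:6]C`, how high is the barrier for each of the two orientations, and in what do the two transition states differ?

Start with the groups on the reacting atoms. In the nitrogen-bearing reactant, C2 is an unsubstituted carbon with two hydrogens and a formal negative charge. It is bonded to N4, which bears a formal positive charge. N4 is joined by a triple bond to C5, and C5 carries the ethyl group. The chain C2, N4, C5 thus has an unsubstituted end and an ethyl-bearing end. In the other reactant, C6 and C9 are joined by a triple bond. C9 carries the methoxy group through its oxygen, and C6 carries the methyl group.

Two carbon ends meet two carbon ends, and two orientations exist. The methoxy-bearing carbon at unsubstituted carbon path is drawn as `CC[C:5]#[N+:4][CH2-:2].CO[C:9]#[C:6]C>>CC[C:5]1=[N:4][CH2:2][C:9](OC)=[C:6]1C`. Here C5-C6 forms and C2-C9 forms, giving `CCC1=NCC(OC)=C1C`. The methoxy-bearing carbon at substituted carbon path is drawn as `CC[C:5]#[N+:4][CH2-:2].CO[C:9]#[C:6]C>>CC[C:5]1=[N:4][CH2:2][C:6](C)=[C:9]1OC`. Here C5-C9 forms and C2-C6 forms, giving `CC[C:5]1=[N:4][CH2:2][C:6](C)=[C:9]1OC`, in which the methoxy-bearing carbon is bonded to the ethyl-bearing C5. Two bonds form in each path, and the same four carbons take part; only the pairing differs. Each product holds a five-membered ring with one nitrogen, and in each the two former alkyne carbons are joined by a double bond and the N4-C5 triple bond has become a double bond.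

The forecaster reasoned that C2 would be the electron-rich end of the dipole and C5 the electron-poor end. It reasoned that the methoxy oxygen would push electron density onto C6, and that C9 would be the electrophilic carbon. The forecaster judged that both partners would be electron-rich. It argued that the empty orbital of the dipole and the occupied orbital of the alkyne would then dominate. That pairing should join C5 to C6 and C2 to C9. The forecaster thought that the charges would match in the same direction. The forecaster expected that the methoxy-bearing carbon at unsubstituted carbon path would have the lower barrier.

The level is ωB97M-V/def2-TZVP//B3LYP-D3(BJ)/def2-SVP in the gas phase, the energies are given in electronic energy and a barrier is counted from the separated molecules, unless something else is named. The blind forecast that the methoxy-bearing carbon at unsubstituted carbon path would have the lower barrier does not hold: the barrier in electronic energy above the separated molecules at ωB97M-V/def2-TZVP//B3LYP-D3(BJ)/def2-SVP in the gas phase on the methoxy-bearing carbon at unsubstituted carbon path, 9.7 kcal/mol, and that on the methoxy-bearing carbon at substituted carbon path, 9.2 kcal/mol, are about the same.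

How wide is the gap? The barrier in electronic energy above the separated molecules at ωB97M-V/def2-TZVP//B3LYP-D3(BJ)/def2-SVP in the gas phase of the methoxy-bearing carbon at substituted carbon path and that of the methoxy-bearing carbon at unsubstituted carbon path lie 0.5 kcal/mol apart, which counts as about the same. The methoxy-bearing carbon at substituted carbon path and the methoxy-bearing carbon at unsubstituted carbon path lie too close to name a winner.

The comparison now moves to the two transition states. Bond orders are Wiberg bond orders in the IAO basis and charges are IAO charges, at B3LYP-D3(BJ)/def2-SVP. As for the position along the path, the transition state is early in both paths. On the progress of the forming bonds, the two paths are about the same in the mean share of their change in bond order that the two forming bonds have made and the synchronicity, all at the transition state.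

The charges on the four reacting carbons come next. At the unsubstituted end of the chain, the charge on C2 at the transition state of the methoxy-bearing carbon at substituted carbon path, -0.27 e, is more negative than that at the transition state of the methoxy-bearing carbon at unsubstituted carbon path, -0.24 e. At the ethyl-bearing end, the charge on C5 at the transition state of the methoxy-bearing carbon at unsubstituted carbon path, 0.03 e, is more negative than that at the transition state of the methoxy-bearing carbon at substituted carbon path, 0.07 e. On the alkyne side, the methyl-bearing and methoxy-bearing carbons show -0.15 e on C6 at the transition state of the methoxy-bearing carbon at unsubstituted carbon path and 0.08 e on C9. In the other orientation, these two atoms show -0.18 e on C6 at the transition state of the methoxy-bearing carbon at substituted carbon path and 0.09 e on C9.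

For the two ring products, the reaction energy in electronic energy between the separate, relaxed molecules of the two sides at ωB97M-V/def2-TZVP//B3LYP-D3(BJ)/def2-SVP in the gas phase on the methoxy-bearing carbon at substituted carbon path, -103.2 kcal/mol, is higher than that on the methoxy-bearing carbon at unsubstituted carbon path, -105.1 kcal/mol. Finally, the barrier in electronic energy above the separated molecules at B3LYP-D3(BJ)/def2-SVP in the gas phase on the methoxy-bearing carbon at unsubstituted carbon path, 7.6 kcal/mol, is higher than that on the methoxy-bearing carbon at substituted carbon path, 6.5 kcal/mol.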